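I have this step, `C/[C:3](C[NH:5][CH:7]=O)=[CH:9]\O>>C[C:3]1([CH:7]=O)C[NH:5][CH:9]1O`: what changes in it, and how far is its barrier corrected?

The class of this step gathers steps that start from one molecule, drawn from two public data sets and recomputed at one level, in each of which, as here, a carbon-carbon bond forms, a carbon-nitrogen bond forms, a carbon-nitrogen bond breaks and a carbon-carbon double bond becomes a single bond. The sorting looks at the changing bonds and at which of them share an atom, at nothing beyond in the molecule; the members hold up to 10 non-hydrogen atoms.

Let us begin with what the drawing of the reactant puts at the reacting atoms. The reactant holds no ring: an open chain runs from C9 over C3 and the methylene carbon to N5 and on to C7, with the formyl oxygen at its end. C3 and C9 are the two ends of the double bond. C3 carries a methyl group and the methylene group that links it to N5, and it bears no hydrogen. C9 carries a hydroxyl group and one hydrogen. N5 bears one hydrogen, the methylene group and the formyl group, whose carbon is C7. C7 carries its oxygen by a double bond, and one hydrogen.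

In the step, C3-C7 forms and N5-C9 forms. N5-C7 breaks, and C3-C9 drops to a single bond. At the saddle point C3, C7, N5 and C9 make up a ring of four atoms.

The product holds a new ring of four atoms, made of C3, C9, N5 and the methylene carbon. In it C3 bears the formyl group as well as its methyl group, and C9 bears its hydroxyl group, one hydrogen and N5.

B3LYP-D3(BJ)/def2-SVP, gas phase, for energies, geometries and harmonic frequencies alike; in this class one molecule passes through the saddle point, and both barriers count from the minimum at the reactant end of the path. No vibration is ever at rest; what all of them keep at absolute zero is the zero-point energy, and its change enters the barrier. -0.9 kcal/mol: that is the correction of this step, whose barrier is 80.5 kcal/mol in electronic energy and 79.6 kcal/mol with zero-point energy. Among 180 steps of this class the correction runs from -3.8 kcal/mol to -1.2 kcal/mol in four cases of five, with -2.0 kcal/mol as its median; the step told here lies over that range. To estimate a further step of this class, take 2.0 kcal/mol off its electronic barrier and expect to be within 1.8 kcal/mol, as for at least four in five counted steps. Here: 78.5 kcal/mol with the median correction, 79.6 kcal/mol by the calculation: 1.1 kcal/mol apart, inside the margin; the margin is the longer of that range's two sides from the median, so a step beyond the end nearer the median can still lie inside it.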